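`C1CC1[C:4]#[N+:8][O-:6].COC[C:7]#[CH:1]`

The ring of atoms in which the bonds change has five members: C4, N8 and O6 belong to `C1CC1[C:4]#[N+:8][O-:6]`, C7 and C1 to the alkyne `COC[C:7]#[CH:1]`. The step as drawn is `C1CC1[C:4]#[N+:8][O-:6].COC[C:7]#[CH:1]>>COC[c:7]1[o:6][n:8][c:4](C2CC2)[cH:1]1`. C4 carries the cyclopropyl group and C1 carries a hydrogen atom. C4-C1 forms at one side of the ring, and O6-C7 forms at the other. C4-N8 and C1-C7, drawn triple in the reactants, end up as ring bonds of `COCc1cc(C2CC2)no1`.

The second reaction keeps `[O-:6][N+:8]#[C:4]C1CC1` and exchanges one group, the one on C7, which gives the partner `COB(OC)[C:7]#[CH:1]` and the product `COB(OC)[c:7]1[cH:1][c:4](C2CC2)[n:8][o:6]1`. In the methoxymethyl member C7 carries a methylene carbon joined to the oxygen of a methoxy group; in the dimethoxyboryl member C7 carries boron, with two methoxy groups on it. The varied group sits on an atom that gains a bond, C7, and next to C1, the atom that gains the other new bond. What happens to the barrier when one group replaces the other? Does the exchange touch O6-C7 alone, or C4-C1 as well? How evenly do the two new bonds grow, and where does the step end?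

The level is ωB97M-V/def2-TZVP//B3LYP-D3(BJ)/def2-SVP in the gas phase, the energies are given in electronic energy and a barrier is counted from the separated molecules, unless something else is named. Going from the dimethoxyboryl member to the methoxymethyl member raises the barrier in electronic energy above the separated molecules at ωB97M-V/def2-TZVP//B3LYP-D3(BJ)/def2-SVP in the gas phase by 1.6 kcal/mol, from 10.5 kcal/mol to 12.1 kcal/mol.

Now the two transition states, each with the five reacting atoms in a ring. Bond orders are Wiberg bond orders in the IAO basis, at B3LYP-D3(BJ)/def2-SVP. The exchange was made at C7. The question goes to O6-C7, and then to C4-C1: what share of its change in bond order has each made at the transition state? The two members are about the same in the mean share of their change in bond order that the two forming bonds have made, the share of its change in bond order that C4-C1 has made and the share of its change in bond order that O6-C7 has made, all at the transition state. Where does each transition state stand on the path? The transition state is early in both members. The synchronicity tells how evenly the bonds change, and for this pair the synchronicity at the transition state of the dimethoxyboryl member, 0.72, is smaller than that at the transition state of the methoxymethyl member, 0.83.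

Next comes the end of the step, the closed ring of each product. The reaction energy in electronic energy between the separate, relaxed molecules of the two sides at ωB97M-V/def2-TZVP//B3LYP-D3(BJ)/def2-SVP in the gas phase for the dimethoxyboryl member, -80.8 kcal/mol, is higher than that for the methoxymethyl member, -86.1 kcal/mol. One further comparison of the two barriers remains. The barrier in electronic energy above the separated molecules at B3LYP-D3(BJ)/def2-SVP in the gas phase for the dimethoxyboryl member, 5.4 kcal/mol, is lower than that for the methoxymethyl member, 8.1 kcal/mol.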